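Six atoms make up the ring in which the bonds change, and they carry their labels in the reaction `CO[C:2]([O:1][C@@H:4](c1cccnc1)[CH:7]=[CH2:6])=[CH2:8]>>CO[C:2](=[O:1])[CH2:8][CH2:6]/[CH:7]=[CH:4]\c1cccnc1`. The step drawn here, read from left to right, is a Claisen-type [3,3]-sigmatropic rearrangement of an allyl vinyl or allyl aryl ether, sulfide or amine. Reading the left side, C2 carries the methoxy group and, by a double bond, the methylene end C8. O1 links C2 to C4, which bears the pyridine ring and the vinyl group made of C7 and C6. Reading across the arrow, C8-C6 forms and O1-C4 breaks. C2-O1 rises to a double bond, and C8-C2 drops to a single bond. C4-C7 rises to a double bond, and C7-C6 drops to a single bond. The right side is therefore an ester with a new alkene at its far end. At the saddle point the ring is a chair.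

One saddle point can be quoted as several barriers. How high does it stand above the reactant? How far does that figure move with the kind of energy, with the level and with the medium? And where does the step end?

Energies are given in electronic energy at ωB97M-V/def2-TZVP//B3LYP-D3(BJ)/def2-SVP in the gas phase and a barrier is counted from the reactant at its lowest located minimum, unless something else is named. On these terms the step has a 27.0 kcal/mol barrier in electronic energy above the reactant at its lowest located minimum at ωB97M-V/def2-TZVP//B3LYP-D3(BJ)/def2-SVP in the gas phase. Zero-point energy is the next kind, and the calculation places the step at a 25.8 kcal/mol barrier in electronic energy with zero-point energy above the reactant at its lowest located minimum at ωB97M-V/def2-TZVP//B3LYP-D3(BJ)/def2-SVP in the gas phase. Enthalpy comes after it, with a 25.5 kcal/mol barrier in enthalpy above the reactant at its lowest located minimum at ωB97M-V/def2-TZVP//B3LYP-D3(BJ)/def2-SVP in the gas phase.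

The free energy of activation is the difference in Gibbs free energy between the transition state and the reactant. The harmonic treatment yields a 26.5 kcal/mol barrier in free energy (harmonic, 1 atm) above the reactant at its lowest located minimum at ωB97M-V/def2-TZVP//B3LYP-D3(BJ)/def2-SVP in the gas phase. The treatment of low modes yields a 26.2 kcal/mol barrier in free energy (low modes after Grimme, 1 atm) above the reactant at its lowest located minimum at ωB97M-V/def2-TZVP//B3LYP-D3(BJ)/def2-SVP in the gas phase. The standard state is the last change of this kind. The harmonic treatment now stands at a 26.5 kcal/mol barrier in free energy (harmonic, 1 M) above the reactant at its lowest located minimum at ωB97M-V/def2-TZVP//B3LYP-D3(BJ)/def2-SVP in the gas phase. The treatment of low modes now stands at a 26.2 kcal/mol barrier in free energy (low modes after Grimme, 1 M) above the reactant at its lowest located minimum at ωB97M-V/def2-TZVP//B3LYP-D3(BJ)/def2-SVP in the gas phase.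

The geometries now stay as they are while the level changes. With the saddle point and the minima on both sides kept as optimised at B3LYP-D3(BJ)/def2-SVP, the barrier in electronic energy above the reactant at its lowest located minimum in the gas phase comes to 20.5 kcal/mol at B3LYP-D3(BJ)/def2-SVP, 18.5 kcal/mol at B3LYP-D3(BJ)/6-31G(d), 26.8 kcal/mol at M06-2X/6-31G(d), 23.7 kcal/mol at PBE0-D3(BJ)/def2-SVP and 27.0 kcal/mol at ωB97M-V/def2-TZVP. Taken one at a time against the level of the geometries, the changes are these. In electronic energy in the gas phase, the change from B3LYP-D3(BJ)/def2-SVP to B3LYP-D3(BJ)/6-31G(d)//B3LYP-D3(BJ)/def2-SVP lowers the barrier, counted from the reactant at its lowest located minimum, by 2.0 kcal/mol. In electronic energy in the gas phase, the change from B3LYP-D3(BJ)/def2-SVP to PBE0-D3(BJ)/def2-SVP//B3LYP-D3(BJ)/def2-SVP raises the barrier, counted from the reactant at its lowest located minimum, by 3.2 kcal/mol. In electronic energy in the gas phase, the change from B3LYP-D3(BJ)/def2-SVP to M06-2X/6-31G(d)//B3LYP-D3(BJ)/def2-SVP raises the barrier, counted from the reactant at its lowest located minimum, by 6.3 kcal/mol.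

Two last shifts close the account of the barrier. The barrier, counted from the reactant at its lowest located minimum, moves by 0.3 kcal/mol on the way from the gas phase into the SMD (solvation model based on density) continuum model of toluene, at B3LYP-D3(BJ)/def2-SVP, in electronic energy: the two values count as about the same. The barrier, counted from the reactant at its lowest located minimum, moves by 0.3 kcal/mol on the way from the gas phase into the SMD (solvation model based on density) continuum model of acetonitrile, at B3LYP-D3(BJ)/def2-SVP, in electronic energy: the two values count as about the same.

The path ends at a reaction energy of -45.7 kcal/mol in electronic energy between the minima at the two ends of the path at ωB97M-V/def2-TZVP//B3LYP-D3(BJ)/def2-SVP in the gas phase. The same minima show a reaction energy of -46.4 kcal/mol in electronic energy between the minima at the two ends of the path at B3LYP-D3(BJ)/def2-SVP in the gas phase.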